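`O=[C:4]1[CH2:6][C@@:9](c2ccc(F)cc2)(C(F)(F)F)[O:3]1`

A trifluoromethyl group and a para-fluorophenyl group sit on C9 in `O=[C:4]1[CH2:6][C@@:9](c2ccc(F)cc2)(C(F)(F)F)[O:3]1>>O=[C:4]=[CH2:6].Fc1ccc([C:9](C(F)(F)F)=[O:3])cc1`, and C9 has two further neighbours, the methylene carbon C6 and the ring oxygen O3.

As drawn, from left to right, this step is a [2+2] cycloreversion of a beta-lactone to a ketene and a carbonyl compound.

What is the reactant? The molecule `O=[C:4]1[CH2:6][C@@:9](c2ccc(F)cc2)(C(F)(F)F)[O:3]1` holds a four-membered ring made of C4, C6, C9 and O3. C4 is the carbonyl carbon of the lactone: it carries an exocyclic oxygen by a double bond and is bonded to C6 and O3. O3 links C4 to C9. C6 bears two hydrogens. C9 bears four different groups and is the one stereocentre of the molecule.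

Which bonds break? Two ring bonds break, C6-C9 and O3-C4, and they stand opposite each other in the ring. Each of the two ring bonds between them stays and changes its order.

What is new in the products? The ring is gone, and two molecules stand in its place. C6-C4 rises to a double bond, and this gives the ketene `[CH2:6]=[C:4]=O`: C4 now bears two double bonds, one to C6 and one to its carbonyl oxygen, while C6 keeps its two hydrogens. C9-O3 rises to a double bond, and this gives the ketone `[O:3]=[C:9](c1ccc(F)cc1)C(F)(F)F`: O3 is now its carbonyl oxygen, and C9 carries the trifluoromethyl and para-fluorophenyl groups as a trigonal carbon.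

What stays as drawn? The benzene ring, its fluorine and the trifluoromethyl group stay the same from reactant to products.

The geometries come from B3LYP-D3(BJ)/def2-SVP; the barriers, electronic energies in the gas phase, count from the reactant at its lowest located minimum. The barrier of this step: 53.1 kcal/mol at B3LYP/def2-SVP; 52.3 kcal/mol at B3LYP-D3(BJ)/def2-SVP; the move, -0.8 kcal/mol. For that change the class's median is -0.6 kcal/mol over 161 steps computed alike; eight of ten lie between -1.1 kcal/mol and 0.0 kcal/mol; this step lies inside that span. The barrier at B3LYP/def2-SVP with the class's median added came within 0.6 kcal/mol of the barrier at B3LYP-D3(BJ)/def2-SVP in eight of ten or more of these steps: allow for as much on a next step of the class. On this step itself 53.1 kcal/mol with the median added gives 52.5 kcal/mol, 0.2 kcal/mol from the 52.3 kcal/mol at B3LYP-D3(BJ)/def2-SVP: within that allowance.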